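Two molecules meet here: the diene `C1C[C:7](=[CH2:6])[C:2]1=[CH2:9]`, a four-membered ring of carbon atoms with a methylene group standing off each of two neighbouring ring carbons, and the aldehyde `c1coc(C[CH:8]=[O:4])c1`, whose carbonyl carbon C8 is tied through one methylene group to a furan ring. Both paths start from this pair and both lead to the same drawn product, `c1coc(C[C@H]2CC3=C(CC3)CO2)c1`, by the reaction `C1C[C:7](=[CH2:6])[C:2]1=[CH2:9].c1coc(C[CH:8]=[O:4])c1>>c1coc(C[C@H:8]2[CH2:9][C:2]3=[C:7](CC3)[CH2:6][O:4]2)c1`. Reading the drawing atom by atom, two bonds form: C9-C8 joins one methylene end of the diene to the carbonyl carbon, and C6-O4 joins the other methylene end to the carbonyl oxygen. C8-O4 drops to a single bond, C9-C2 and C7-C6 each drop to a single bond, and C2-C7 rises to a double bond inside the four-membered ring. The atoms C9, C2, C7, C6, O4 and C8 make up a new six-membered ring, which holds one oxygen and shares the edge C2-C7 with the four-membered ring. In the product, C8 carries one hydrogen and the methylene group that leads to the furan ring, and no bond of the furan ring is drawn as changing.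

The list of bonds is one and the same on the two paths. What tells them apart is their name, endo on one and exo on the other, and on each the reacting atoms form a ring of six atoms at the transition state. Three questions stand open. How far has each new bond come at each saddle point? How high is each barrier? And where do the two saddle points differ in structure?

By bond order is meant the Wiberg bond order in the IAO basis, at B3LYP-D3(BJ)/def2-SVP. Following the first path to its saddle point, the optimised structure has C9-C8 at 1.98 Å and C6-O4 at 2.06 Å at the endo transition state. The second path arrives at a saddle point with C9-C8 at 2.02 Å and C6-O4 at 2.02 Å at the exo transition state. Where do these two structures stand along their paths? The transition state is central in both paths.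

Next come the heights of the two saddle points. Unless the sentence names something else, read every energy as electronic energy at ωB97M-V/def2-TZVP on geometries from B3LYP-D3(BJ)/def2-SVP in the gas phase and every barrier as measured from the separated molecules. In the calculation, going from the endo path to the exo path raises the barrier in electronic energy above the separated molecules at ωB97M-V/def2-TZVP//B3LYP-D3(BJ)/def2-SVP in the gas phase by 1.1 kcal/mol, from 23.2 kcal/mol to 24.3 kcal/mol. The endo path is favoured over the exo path, of the paths computed.

What, then, sets the two transition states apart in structure? The forming carbon-carbon bond is the place to begin: C9-C8 at the endo transition state, 1.98 Å, is shorter than that bond at the exo transition state, 2.02 Å. The forming carbon-oxygen bond comes next: C6-O4 at the endo transition state, 2.06 Å, is longer than that bond at the exo transition state, 2.02 Å. How do the two new bonds stand against each other on the endo path? C9-C8 is further along than C6-O4 at the endo transition state. And the share of its change in bond order that each new bond has made, path against path? The two paths are about the same in the share of its change in bond order that C9-C8 has made and the share of its change in bond order that C6-O4 has made, all at the transition state.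

Both paths run on to the product drawn at the start, and the energy of the whole reaction can be set beside the barriers. The reaction energy in electronic energy between the separate, relaxed molecules of the two sides at ωB97M-V/def2-TZVP//B3LYP-D3(BJ)/def2-SVP in the gas phase on the endo path, -24.2 kcal/mol, and that on the exo path, -24.7 kcal/mol, are about the same.

A second pair of barriers comes from the calculations that supplied the geometries, taken in the same sequence. The first path shows a barrier of 17.7 kcal/mol in electronic energy above the separated molecules at B3LYP-D3(BJ)/def2-SVP in the gas phase on the endo path. The second path shows a barrier of 18.7 kcal/mol in electronic energy above the separated molecules at B3LYP-D3(BJ)/def2-SVP in the gas phase on the exo path.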